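`C[c:2]1nc[cH:9][n:5][n:8]1.COc1cccc([C:1]#[CH:6])c1`

I start with what is drawn. The first molecule is a ring of six atoms, three of them nitrogen. A methyl group sits on C2, and C2 is bonded to N8 and to the unlabelled ring nitrogen. N8 is bonded to N5, and N5 to C9, which carries a hydrogen. The second molecule is an alkyne. C1 carries the aryl ring, with its methoxy group meta to the alkyne, and C6 is the terminal carbon with its hydrogen.

The reaction as drawn is `C[c:2]1nc[cH:9][n:5][n:8]1.COc1cccc([C:1]#[CH:6])c1>>COc1cccc(-[c:1]2[cH:9]cn[c:2](C)[cH:6]2)c1.[N:5]#[N:8]`.

I read the changes off the two sides. C2-C6 forms and C9-C1 forms. C2-N8 breaks and N5-C9 breaks. N5 and N8 leave the ring as dinitrogen, so the product keeps a six-membered ring with one nitrogen, now holding C1 and C6.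

As drawn, from left to right, this step is a Diels-Alder reaction of a triazine or pyridazine with an alkyne in which dinitrogen leaves in the same kinetic step. From the saddle point the path followed at this level leads down to the aromatic ring and dinitrogen and passes the bicyclic adduct's geometry without stopping at a minimum.

Now the energies. The saddle point and the minima on both sides were optimised at B3LYP-D3(BJ)/def2-SVP. Here the level is B3LYP-D3(BJ)/def2-SVP in the gas phase, energies are told in electronic energy and a barrier is measured from the separated molecules, save where something else is named. How high is the saddle point? The calculation places it at a barrier of 19.6 kcal/mol in electronic energy above the separated molecules at B3LYP-D3(BJ)/def2-SVP in the gas phase. And what separates the two sides? Between them lies a reaction energy of -96.7 kcal/mol in electronic energy between the separate, relaxed molecules of the two sides at B3LYP-D3(BJ)/def2-SVP in the gas phase.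

Two questions are open. How far does the barrier differ from level to level? How far does the reaction energy differ? I keep the structures and take single points, one level at a time.

I begin with the same functional and change only the basis set. The next level, B3LYP-D3(BJ)/def2-TZVP, yields a barrier of 22.6 kcal/mol in electronic energy above the separated molecules at B3LYP-D3(BJ)/def2-TZVP//B3LYP-D3(BJ)/def2-SVP in the gas phase. Going from B3LYP-D3(BJ)/def2-SVP to B3LYP-D3(BJ)/def2-TZVP//B3LYP-D3(BJ)/def2-SVP, in electronic energy in the gas phase, raises the barrier, counted from the separated molecules, by 3.0 kcal/mol. For the two sides it yields a reaction energy of -96.2 kcal/mol in electronic energy between the separate, relaxed molecules of the two sides at B3LYP-D3(BJ)/def2-TZVP//B3LYP-D3(BJ)/def2-SVP in the gas phase.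

Now I hold that basis set and change the functional. The single point with M06-2X/def2-TZVP comes out at a barrier of 23.9 kcal/mol in electronic energy above the separated molecules at M06-2X/def2-TZVP//B3LYP-D3(BJ)/def2-SVP in the gas phase. Going from B3LYP-D3(BJ)/def2-SVP to M06-2X/def2-TZVP//B3LYP-D3(BJ)/def2-SVP, in electronic energy in the gas phase, raises the barrier, counted from the separated molecules, by 4.3 kcal/mol. The two sides are separated by a reaction energy of -98.0 kcal/mol in electronic energy between the separate, relaxed molecules of the two sides at M06-2X/def2-TZVP//B3LYP-D3(BJ)/def2-SVP in the gas phase.

One level remains, PBE0-D3(BJ)/def2-TZVP. I take its saddle point next, and it stands at a barrier of 18.6 kcal/mol in electronic energy above the separated molecules at PBE0-D3(BJ)/def2-TZVP//B3LYP-D3(BJ)/def2-SVP in the gas phase. I close with the two sides, which this single point separates by a reaction energy of -97.4 kcal/mol in electronic energy between the separate, relaxed molecules of the two sides at PBE0-D3(BJ)/def2-TZVP//B3LYP-D3(BJ)/def2-SVP in the gas phase.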